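On seeing `C1C(c2cnc3c(c2)cccc3)=C[C@@H]2[N:7](Cc3ccccc3)C[C@H]1C2.[CH2:3](C(=O)NC)[Cl:1]>>CNC(=O)[CH2:3][N@+:7]1(Cc2ccccc2)C[C@@H]2CC(c3cnc4ccccc4c3)=C[C@H]1C2.[Cl-:1]`, the forecaster thought that two neutral partners should give a cation and an anion. What happens here is a halide displacement at carbon by a tertiary amine. The bonds at stake are N7-C3, which forms, and C3-Cl1, which breaks. C3 is the methylene carbon that joins the amide carbonyl to chlorine.

How high should the barrier be? The forecaster reasoned that only the attraction within the developing ion pair would pay for the charge separation. It expected the amide carbonyl beside C3 to help, since its acceptor orbital should mix with the breaking bond. It thought that the amide hydrogen could turn toward the departing chloride and help further. It judged N7 a good donor and assumed that its bridged ring and benzyl group would make the approach harder. The forecaster weighed these effects and guessed one value for the barrier.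

How far should each bond have changed at the transition state? The forecaster reasoned that chloride would have to move far from C3 before its charge found support. It expected C3-Cl1 to be strongly stretched. It expected N7-C3 to be fairly short, though longer than in the product. It thought that the activated carbon and the contact with chloride might leave N7-C3 slightly longer than that.

Now the calculation. Behind geometries and energies stands OrbMol v2, a neural network potential. Gas-phase electronic energy is meant, measured from the two partners' complex, unless noted.

What is the height of the barrier? The calculation yields a barrier that comes to 31.7 kcal/mol. The blind guess of 23.0 kcal/mol for the barrier lay 8.7 kcal/mol too low. The path started from a single initial conformer.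

What is the arrangement at C3? The computed structure shows an angle N7-C3-Cl1 of 172° at the saddle point. GFN2-xTB supplied charges and Wiberg bond orders. The two changing bonds carry an N7-C3 bond order of 0.36 in the transition structure and a C3-Cl1 bond order of 0.49.

What of the bond to chlorine? Computed lengths show a C3-Cl1 length of 1.79 Å at the start of the path, beside a C3-Cl1 distance of 2.32 Å in the transition structure. The guess of 2.40 Å for C3-Cl1 lay 0.08 Å too long.

That leaves the bond to nitrogen. On this side, the calculation yields N7-C3 of length 1.50 Å at the path's product end, beside N7-C3 of length 2.04 Å in the transition state. The guess of 2.02 Å for N7-C3 came out 0.02 Å too short. The potential stands in for ωB97M-V/def2-TZVPD.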